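`Cl[C:2]([O:6][CH2:5][CH:3]=[CH2:9])=[CH2:8]`

The ring to keep in view has six atoms: C8, C2, O6, C5, C3, C9, taken in that order around, and at the transition state it is a chair. Five of those links are drawn bonds in the reactant; C8 and C9 are unbonded there.

Reactant: `C=CCOC(=C)Cl`, with labels `Cl[C:2]([O:6][CH2:5][CH:3]=[CH2:9])=[CH2:8]`. Start at C2. It carries the chlorine, it is single-bonded to O6, and it has a double bond out to C8, a terminal methylene. From O6 the other arm runs to C5, a methylene, then to C3, a carbon with one hydrogen, which has a double bond out to C9, again a terminal methylene. So the oxygen joins two carbon arms: a chlorine-bearing alkene carbon on one side, a three-carbon chain with a terminal double bond on the other. The chlorine is the one substituent in the molecule, and it sits on a ring atom. The other ring carbons carry hydrogens alone: two each on C8, C5 and C9, one on C3.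

The step as a whole: `Cl[C:2]([O:6][CH2:5][CH:3]=[CH2:9])=[CH2:8]>>Cl[C:2](=[O:6])[CH2:8][CH2:9][CH:3]=[CH2:5]`. In it, C8-C9 forms and O6-C5 breaks. C2-O6 rises to a double bond and C5-C3 rises to a double bond. C8-C2 drops to a single bond and C3-C9 drops to a single bond.

Product: `[CH2:5]=[CH:3][CH2:9][CH2:8][C:2](=[O:6])Cl`, an acid chloride and an isomer of the reactant. The chlorine is still on C2, which now holds O6 as its carbonyl oxygen and C8 as its carbon neighbour. C8 and C9 are now two adjacent methylenes. Next along the chain comes C3, still with its one hydrogen, double-bonded to C5, which has become the terminal methylene. The five carbons now form one open chain: C2, C8, C9, C3, C5.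

As drawn, this reaction is a Claisen-type [3,3]-sigmatropic rearrangement of an allyl vinyl or allyl aryl ether, sulfide or amine; a card of that class is counted over 43 such reactions that we have computed ourselves, each with a path that joins its two ends; all of them are computed here along the path that passes through a chair-shaped saddle point, and start from an allyl vinyl ether with at most one group, at position 2. The level is ωB97M-V/def2-TZVP//B3LYP-D3(BJ)/def2-SVP in the gas phase, the energies are electronic, and a barrier counts from the minimum at the reactant end of the path. The card's barriers have a median of 26.8 kcal/mol; eight of ten lie between 22.2 kcal/mol and 31.2 kcal/mol. The card's test on itself: each member is left out in turn and given the median of the others; the mean absolute error is 2.3 kcal/mol, and 60% of the estimates lie within two kcal/mol. Left out in its turn, this reaction is given 26.9 kcal/mol. The barrier from the calculation itself is 22.5 kcal/mol. Among the card's barriers this one lies inside the span that holds eight of ten. The estimate missed by 4.4 kcal/mol, too high; that is larger than the card's mean error of 2.3 kcal/mol. At the saddle point, for C8-C9 eight of ten of the card's reactions have 2.31 Å to 2.45 Å, the card estimates 2.34 Å, and the calculation gives 2.46 Å; for O6-C5 eight of ten of the card's reactions have 1.86 Å to 1.91 Å, the card estimates 1.88 Å, and the calculation gives 1.89 Å. As judged by how far its bonds have changed, the saddle point is early.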